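I start with what is drawn. The 4-pyridyl case is `[CH2:4]=[S+:6][O-:2].C[C:8](C)=[CH:7]c1ccncc1>>C[C:8]1(C)[O:2][S:6][CH2:4][C@@H:7]1c1ccncc1`. The formyl case is `[CH2:4]=[S+:6][O-:2].C[C:8](C)=[CH:7]C=O>>C[C:8]1(C)[O:2][S:6][CH2:4][C@@H:7]1C=O`. Both share one partner, `[CH2:4]=[S+:6][O-:2]`: a methylene end C4 on S6, and S6 carries O2. I take the alkene next. C8 carries two methyl groups in both cases. C7 carries one hydrogen and the group that varies. That group is a 4-pyridyl ring in one member and a formyl group in the other. It sits directly on C7, an atom that gains a bond. C4-C7 forms. O2-C8 forms. C4-S6 drops to a single bond. C7-C8 drops to a single bond. The product ring has five atoms: C7, C4, S6, O2 and C8.

What would one expect from these structures alone? The forecaster reasoned that both groups should stabilise negative charge on C7. The forecaster thought the formyl group would do this more strongly. It reasoned that a carbonyl directly on the double bond should lower the alkene's empty orbital further than a pyridine ring would. The forecaster thought the ring nitrogen would be too remote from the reacting centre to do as much. The forecaster expected the formyl member to have the lower barrier. It also guessed a definite gap between the two barriers.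

The level is ωB97M-V/def2-TZVP//B3LYP-D3(BJ)/def2-SVP in the gas phase and the energies are given in electronic energy, unless something else is named; a barrier is counted from the separated molecules. On the order of the two barriers: the blind forecast that the formyl member would have the lower barrier holds: the barrier in electronic energy above the separated molecules at ωB97M-V/def2-TZVP//B3LYP-D3(BJ)/def2-SVP in the gas phase for the formyl member, 16.4 kcal/mol, is lower than that for the 4-pyridyl member, 18.0 kcal/mol. The blind forecast of 3.0 kcal/mol for the gap by which the formyl member would lie below the other, both barriers taken in electronic energy above the separated molecules at ωB97M-V/def2-TZVP//B3LYP-D3(BJ)/def2-SVP in the gas phase, came out 1.4 kcal/mol too large, which counts as a hit. Set side by side, the barrier in electronic energy above the separated molecules at ωB97M-V/def2-TZVP//B3LYP-D3(BJ)/def2-SVP in the gas phase of the 4-pyridyl member lies 1.6 kcal/mol above that of the formyl member.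

Now I look inside each transition state. By bond order is meant the Wiberg bond order in the IAO basis, by charge the IAO charge, at B3LYP-D3(BJ)/def2-SVP. The next bond to ask about is C4-C7, the one that reaches the carbon bearing the group. In the formyl member, O2-C8 and C4-C7 are about equally far along at the transition state of the formyl member. How evenly do the bonds change in each member? The synchronicity at the transition state of the 4-pyridyl member, 0.86, is smaller than that at the transition state of the formyl member, 0.97. And how far along is each saddle point? The transition state is early in both members. The two members are about the same in the mean share of their change in bond order that the two forming bonds have made and the charge on C4, all at the transition state.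

I go to the atoms where the members part. On C7, the carbon bearing the group, the charge on C7 at the transition state of the formyl member, -0.24 e, is more negative than that at the transition state of the 4-pyridyl member, -0.17 e. At C8, its neighbour in the old double bond, the charge on C8 at the transition state of the formyl member, 0.17 e, is more positive than that at the transition state of the 4-pyridyl member, 0.13 e. At O2, the atom bonding to C8, the charge on O2 at the transition state of the formyl member, -0.70 e, is more positive than that at the transition state of the 4-pyridyl member, -0.74 e.

Where does the step end? The reaction energy in electronic energy between the separate, relaxed molecules of the two sides at ωB97M-V/def2-TZVP//B3LYP-D3(BJ)/def2-SVP in the gas phase for the formyl member, -35.5 kcal/mol, is higher than that for the 4-pyridyl member, -38.0 kcal/mol. I close with the barriers of the two members once again: the barrier in electronic energy above the separated molecules at B3LYP-D3(BJ)/def2-SVP in the gas phase for the formyl member, 6.4 kcal/mol, and that for the 4-pyridyl member, 7.3 kcal/mol, are about the same.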